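`FC(F)(F)[C:6]#[N+:7][O-:5].CCS(=O)(=O)[C:9]#[N:3]`

Which bonds change, and between which labelled atoms, when these two molecules combine? A trifluoromethyl group sits on C6 of `FC(F)(F)[C:6]#[N+:7][O-:5]`, and an ethylsulfonyl group sits on C9 of `CCS(=O)(=O)[C:9]#[N:3]`; the product as drawn is `CCS(=O)(=O)[c:9]1[o:5][n:7][c:6](C(F)(F)F)[n:3]1`. As drawn, from left to right, this step is a 1,3-dipolar cycloaddition of a nitrile oxide to a cyano group. In the nitrile oxide, C6 is triple-bonded to N7; N7 carries the formal positive charge, and O5, bonded to N7 by a single bond, carries the formal negative charge. In the cyano group, C9 and N3 are joined by a triple bond, and the sulfur of the sulfonyl group is attached directly to C9. Two bonds form: C6-N3 joins the carbon of the nitrile oxide to the nitrogen of the cyano group, and O5-C9 joins the oxygen of the nitrile oxide to the carbon of the cyano group. Of the two triple bonds, C6-N7 and N3-C9, each drops to a double bond in a Kekulé drawing of the product. The product ring has five atoms, and neither formal charge remains. No structure was relaxed in a solvent model: each such model acts on the gas-phase geometries as they are; barriers are told in electronic energy, at B3LYP-D3(BJ)/def2-SVP; the zero of every barrier is the separated molecules. This step has a barrier of 7.2 kcal/mol in the gas phase and one of 10.5 kcal/mol in a conductor-like polarizable continuum model of acetonitrile, a shift of +3.3 kcal/mol with the change of medium. Across the 66 steps counted in this class, eight of ten shifts lie from +2.7 kcal/mol to +5.1 kcal/mol, around a median of +3.7 kcal/mol; this step, itself counted, lies within that span. Turning to a further step of this class, add 3.7 kcal/mol to its barrier in the gas phase to estimate the one in the conductor-like model of acetonitrile; the margin that goes with the estimate is 1.4 kcal/mol, the farthest that the span runs from its median; the margin is on the shift alone, not on how true the continuum model is. For the step at hand, 7.2 kcal/mol plus 3.7 kcal/mol gives 10.9 kcal/mol; in the conductor-like model of acetonitrile the calculation finds 10.5 kcal/mol; the gap, 0.4 kcal/mol, lies inside the margin; without the 3.7 kcal/mol of the rule the gap is 3.3 kcal/mol.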